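`N/[CH:9]=[CH:4]\[C-:5]=[NH2+:8]`

Let us start with the bond that has to be made: C9-C5 forms, and no bond of the drawn structure breaks. Here is the whole change with its labels: `N/[CH:9]=[CH:4]\[C-:5]=[NH2+:8]>>N[CH:9]1[C:5]([NH2:8])=[CH:4]1`. Look at the reactant `N/[CH:9]=[CH:4]\[C-:5]=[NH2+:8]`. You see a chain in which C9 is joined to C4 and C4 to C5. C9 carries an amino group, C5 bears a formal negative charge, and N8 bears a formal positive charge. C9 and C5 both hang on C4, so joining them closes a ring of three carbon atoms in the product `N[CH:9]1[C:5]([NH2:8])=[CH:4]1`.

What goes along with that ring closure in the drawing? C5-N8 drops to a single bond. C5-C4 rises to a double bond. C9-C4 drops to a single bond. Both formal charges are gone in the product, and each of the two nitrogen atoms ends as a plain amino group on the ring. At the saddle point the reacting atoms form a ring of three atoms.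

That leaves you with questions which the drawing alone cannot settle. Where on the path does the transition state lie? How high is the climb? Do the four bonds change in one go or in separate phases?

Two conventions are needed to walk the path. On units of bonding, charges are IAO charges and bond orders are Wiberg bond orders in the IAO basis. On units of energy, energies are given in electronic energy at B3LYP-D3(BJ)/def2-SVP in the gas phase, unless something else is named, and a barrier is counted from the minimum at the reactant end of the path.

Now stand near the reactant end and keep your eye on the gap between C9 and C5, the two ends of the chain. In the calculation, at 3% of the stretch of the path in which the bonds change the electronic energy at B3LYP-D3(BJ)/def2-SVP in the gas phase is 16.4 kcal/mol above the minimum at the reactant end of the path, with C9-C5 at 2.24 Å (bond order 0.10).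

What to look at next? The top of the profile, and where it stands in the bond changes. According to the computed path, the transition state comes at 49% of the stretch of the path in which the bonds change. And how far is the new bond there? C9-C5 is half changed at 50% of that stretch. By the same measure, judged by how far the bond changes have come, the transition state is central.

How high is that top? The calculation gives a barrier in electronic energy above the minimum at the reactant end of the path at B3LYP-D3(BJ)/def2-SVP in the gas phase that comes to 33.6 kcal/mol. A second level on the same geometry yields a barrier in electronic energy above the minimum at the reactant end of the path at ωB97M-V/def2-TZVP//B3LYP-D3(BJ)/def2-SVP in the gas phase that comes to 33.9 kcal/mol.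

Now the question of sequence among the four bonds. Along the path the bonds change in one stage.

Finally, walk on to the product end and look once again at C9 and C5, now two neighbours in the small ring. There, at 99% of the stretch of the path in which the bonds change the electronic energy at B3LYP-D3(BJ)/def2-SVP in the gas phase is 19.4 kcal/mol above the minimum at the reactant end of the path, with C9-C5 at 1.58 Å (bond order 0.89).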